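Take the four-membered ring of `CO[C:2]1=[CH:7][C@H:9](C(OC)OC)[C:8]1=O`. C8 is the carbonyl carbon, and its neighbour C2 bears a methoxy group and is doubly bonded to C7, which carries a hydrogen. C9, the saturated ring carbon, is bonded to C7 and C8 and bears a dimethoxymethyl group. The step under discussion is `COC(OC)[C@H:9]1[CH:7]=[C:2](OC)[C:8]1=O>>COC(OC)/[CH:9]=[CH:7]/[C:2](OC)=[C:8]=O`. The step drawn here, read from left to right, is an electrocyclic ring opening of a cyclobutenone to a vinylketene. Read from the two drawn sides, C8-C9 breaks and C2-C7 drops to a single bond, while C7-C9 rises to a double bond and C8-C2 rises to a double bond. The methoxy group stays on C2 and the dimethoxymethyl group stays on C9, both now on an open chain.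

The saddle point and the minima on both sides were optimised at B3LYP-D3(BJ)/def2-SVP in the gas phase, and each other level below is a single point on those geometries. How high is this saddle point, and how far does its number differ from one level to another? What does the reaction energy come to at each level? For what follows, barriers are counted from the reactant at its lowest located minimum; unless something else is named they are given in electronic energy, in the gas phase, at B3LYP-D3(BJ)/def2-SVP.

The levels are taken one functional after another, and within each functional one basis set after another. To begin, going from B3LYP-D3(BJ)/def2-SVP to B3LYP/6-31G(d)//B3LYP-D3(BJ)/def2-SVP, in electronic energy in the gas phase, moves the barrier, counted from the reactant at its lowest located minimum, by 0.1 kcal/mol, which counts as about the same. Next, going from B3LYP-D3(BJ)/def2-SVP to B3LYP-D3(BJ)/def2-TZVP//B3LYP-D3(BJ)/def2-SVP, in electronic energy in the gas phase, lowers the barrier, counted from the reactant at its lowest located minimum, by 1.8 kcal/mol. A second functional comes in with the following two levels. For the first of these, going from B3LYP-D3(BJ)/def2-SVP to M06-2X/6-311+G(d,p)//B3LYP-D3(BJ)/def2-SVP, in electronic energy in the gas phase, raises the barrier, counted from the reactant at its lowest located minimum, by 3.7 kcal/mol. For the other, going from B3LYP-D3(BJ)/def2-SVP to M06-2X/6-31G(d)//B3LYP-D3(BJ)/def2-SVP, in electronic energy in the gas phase, raises the barrier, counted from the reactant at its lowest located minimum, by 4.3 kcal/mol. A third functional remains: going from B3LYP-D3(BJ)/def2-SVP to ωB97X-D/def2-SVP//B3LYP-D3(BJ)/def2-SVP, in electronic energy in the gas phase, raises the barrier, counted from the reactant at its lowest located minimum, by 6.3 kcal/mol. As for the height of the saddle point itself, with the saddle point and the minima on both sides kept as optimised at B3LYP-D3(BJ)/def2-SVP, the barrier in electronic energy above the reactant at its lowest located minimum in the gas phase comes to 29.3 kcal/mol at B3LYP-D3(BJ)/def2-SVP, 29.2 kcal/mol at B3LYP/6-31G(d), 27.5 kcal/mol at B3LYP-D3(BJ)/def2-TZVP, 33.0 kcal/mol at M06-2X/6-311+G(d,p), 33.6 kcal/mol at M06-2X/6-31G(d) and 35.6 kcal/mol at ωB97X-D/def2-SVP.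

Now the reaction energies, which concern the two ends of the step and leave the saddle point aside. The step carries a reaction energy of 11.2 kcal/mol in electronic energy between the separate, relaxed molecules of the two sides at B3LYP-D3(BJ)/def2-SVP in the gas phase. One single point supplies a reaction energy of 11.0 kcal/mol in electronic energy between the separate, relaxed molecules of the two sides at B3LYP/6-31G(d)//B3LYP-D3(BJ)/def2-SVP in the gas phase. The next one gives a reaction energy of 8.7 kcal/mol in electronic energy between the separate, relaxed molecules of the two sides at B3LYP-D3(BJ)/def2-TZVP//B3LYP-D3(BJ)/def2-SVP in the gas phase. With the second functional come a reaction energy of 12.3 kcal/mol in electronic energy between the separate, relaxed molecules of the two sides at M06-2X/6-311+G(d,p)//B3LYP-D3(BJ)/def2-SVP in the gas phase and a reaction energy of 13.4 kcal/mol in electronic energy between the separate, relaxed molecules of the two sides at M06-2X/6-31G(d)//B3LYP-D3(BJ)/def2-SVP in the gas phase. The third functional closes the series with a reaction energy of 16.1 kcal/mol in electronic energy between the separate, relaxed molecules of the two sides at ωB97X-D/def2-SVP//B3LYP-D3(BJ)/def2-SVP in the gas phase.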